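`[CH2:1]=[N+:8]=[N-:4].COC[C:2]#[CH:6]>>COC[C:2]1=[CH:6][N:4]=[N:8][CH2:1]1`

`[CH2:1]=[N+:8]=[N-:4].CC(C)[C:2]#[CH:6]>>CC(C)[C:2]1=[CH:6][N:4]=[N:8][CH2:1]1`

One class holds both reactions shown: taken from left to right as drawn, either one is a 1,3-dipolar cycloaddition of a diazo compound to an alkyne.

One group is all that differs between the two structures: the methoxymethyl member has a methoxymethyl group on C2, the isopropyl member an isopropyl group on C2. On the left-hand side of each reaction stand two molecules, a diazo compound with the chain C1, N8, N4 and an alkyne with C2 triple-bonded to the terminal C6. On the right-hand side stands one molecule, a five-membered ring of C1, C2, C6, N4 and N8. Two bonds are new there in both members, C1-C2 and N4-C6. C1-N8 drops to a single bond. C2-C6 is triple on the left and double on the right. The formal plus on N8 and the formal minus on N4 are gone. The changed group sits directly on C2 on each side, an atom whose bonds change: on the alkyne at the left, on the ring at the right.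

The same structures, those optimised at B3LYP-D3(BJ)/def2-SVP, are used at both levels; lower means further towards the negative; at 1.0 kcal/mol or less apart, two reaction energies are too close to call; neither the kind of energy nor the medium changes: each number is an electronic reaction energy in the gas phase; both reaction energies are defined alike: the difference between the separate, relaxed molecules of the two sides, with the left-hand side subtracted.

Taken at M06-2X/def2-TZVP, the reaction energy is -52.9 kcal/mol in the methoxymethyl member's case and -51.7 kcal/mol in the isopropyl member's; the difference comes to 1.2 kcal/mol, and the lower value belongs to the methoxymethyl member.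

The methoxymethyl member's reaction energy at ωB97M-V/def2-TZVP amounts to -57.3 kcal/mol, the isopropyl member's to -56.0 kcal/mol; the two differ by 1.3 kcal/mol, with the methoxymethyl member the lower.

Subtracting the methoxymethyl member's reaction energy from the isopropyl member's gives the energy of a formal exchange: the isopropyl member's reaction forwards, the methoxymethyl member's backwards.

Between M06-2X/def2-TZVP and ωB97M-V/def2-TZVP the shifts in reaction energy are -4.4 kcal/mol for the methoxymethyl member, -4.3 kcal/mol for the isopropyl member; the difference was +1.2 kcal/mol and becomes +1.3 kcal/mol: a change of 0.1 kcal/mol.

Within the class (566 counted pairs from 491 reactions), the median sizes are 5.2 kcal/mol for the shift of a reaction energy and 0.4 kcal/mol for the change of a difference; in eight pairs out of ten the change stays at 0.7 kcal/mol or less; ranking is possible at M06-2X/def2-TZVP for 446 pairs: at ωB97M-V/def2-TZVP the ranking comes out the same in 436, opposite in none, too close to call in 10; this pair is one of the pairs counted for the class.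

On a further pair from this class, the difference at M06-2X/def2-TZVP is kept as the estimate at ωB97M-V/def2-TZVP, with 0.7 kcal/mol either way covering eight cases out of ten; in 436 of the 446 ranked pairs the lower member stays the same; a difference changes by 0.4 kcal/mol in the median, a reaction energy on its own shifts by 5.2 kcal/mol: at least twice as much; what is measured is the change of level, not the error of either level.

The rule, applied to this pair, misses by 0.1 kcal/mol, within the 0.7 kcal/mol allowed; the ranking is the same both times: the methoxymethyl member lies lower at M06-2X/def2-TZVP and at ωB97M-V/def2-TZVP.

How often such an estimate holds was counted on some computed cases of the class; for further cases it may hold less often.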